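Notes to self, two reactions side by side:

`CCC[N-:1]/[N+:8](C)=[N:4]/C.[CH:3]#[CH:2]>>CCC[N:1]1[N:8](C)[N:4](C)[CH:3]=[CH:2]1`

`C/[N:4]=[N+:8](\C)[N-:1]C(=O)C(F)(F)F.[CH:3]#[CH:2]>>C[N:4]1[N:8](C)[N:1](C(=O)C(F)(F)F)[CH:2]=[CH:3]1`

The two reactions shown share their class: either one, taken from left to right as drawn, is a 1,3-dipolar cycloaddition of an azimine to an alkyne.

Same in both: the nitrogen chain N1, N8, N4, with a methyl group on N8 and another on N4, and the unsubstituted alkyne with C3 and C2 as partner. The left-hand side of each reaction holds two molecules, the open-chain azimine and the alkyne. The azimine is drawn with a negative charge on N1, a positive charge on N8 and a double bond between N8 and N4. The right-hand side holds one molecule with no formal charges, a ring of five atoms: N1, N8, N4, C3, C2. For both members, N4-C3 forms and N1-C2 forms, and these two new bonds close the ring. N4-N8 drops to a single bond. C3-C2 drops to a double bond. The one changed group sits on N1. The propyl member has a propyl group there, bonded through its methylene end. The trifluoroacetyl member has a trifluoroacetyl group, bonded through its carbonyl carbon, with the three fluorine atoms on the next carbon along. On each side of both reactions the group stands directly on N1: on the left at the charged end of the azimine, on the right on the ring nitrogen that carries the new N1-C2 bond.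

Either member's reaction energy is a difference between the separate, relaxed molecules of the two sides: right-hand side less left-hand side; what is compared throughout is the electronic reaction energy at B3LYP-D3(BJ)/def2-SVP; reactants and products keep their gas-phase structures, and the solvent model is applied to these in a single-point calculation; which member has the lower, that is the more negative, reaction energy is said only for differences above 1.0 kcal/mol.

In the gas phase the propyl member shows a reaction energy of -54.6 kcal/mol, the trifluoroacetyl member one of -64.6 kcal/mol, so that the trifluoroacetyl member lies 10.0 kcal/mol lower.

In a conductor-like polarizable continuum model of toluene the reaction energy of the propyl member is -51.6 kcal/mol and that of the trifluoroacetyl member -59.9 kcal/mol: the trifluoroacetyl member is lower in reaction energy by 8.3 kcal/mol.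

Run the trifluoroacetyl member's reaction forwards and the propyl member's backwards, on paper: the energy of that exchange is the trifluoroacetyl member's reaction energy less the propyl member's.

The propyl member's reaction energy shifts by +3.0 kcal/mol between the gas phase and the conductor-like model of toluene; the trifluoroacetyl member's shifts by +4.7 kcal/mol: the difference goes from -10.0 kcal/mol to -8.3 kcal/mol, a change of 1.7 kcal/mol.

The count for this class covers 570 pairs built from 377 reactions: a reaction energy shifts by 3.7 kcal/mol in the median, a difference by 0.8 kcal/mol (sizes only); eight in ten differences change by 1.7 kcal/mol at most; a lower member is named in the gas phase in 447 pairs; in the conductor-like model of toluene that member stays lower in 423, gives way in none, and the call is too close in 24; this pair is part of that count.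

If a further pair from the class is to be judged, no correction is applied: the difference in the gas phase is taken over in the conductor-like model of toluene, and eight times out of ten that misses by 1.7 kcal/mol or less; the lower member stays the lower in 423 of 447 pairs that can be ranked; single reaction energies are shifted at least twice as much, 3.7 kcal/mol against 0.8 kcal/mol in the median; the accuracy of the continuum model is not what these counts test.

Held against that rule, this pair's difference changes by 1.7 kcal/mol, within the rule's 1.7 kcal/mol; the trifluoroacetyl member stays the lower member, in the gas phase and in the conductor-like model of toluene.

How often such an estimate holds was counted on some computed cases of the class; for further cases it may hold less often.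

With the geometries unchanged, a better level, ωB97M-V/def2-TZVP, gives gas-phase reaction energies of -53.4 kcal/mol for the propyl member and -61.0 kcal/mol for the trifluoroacetyl member.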